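The one bond that has to be made in `C[Si](C)(C)[C:11](/[CH:3]=[CH:7]\[CH:6]=[CH2:8])=[CH:4]/[CH:1]=[CH2:2]>>C[Si](C)(C)[C:11]1=[CH:3]/[CH:7]=[CH:6]\[CH2:8][CH2:2]/[CH:1]=[CH:4]\1` is C8-C2, between the two methylene ends of the chain. No bond breaks outright. C8-C6, C7-C3, C11-C4 and C1-C2 each drop to a single bond. C6-C7, C3-C11 and C4-C1 each rise to a double bond. The product is an eight-membered ring. The trimethylsilyl group sits on C11, an inner carbon of the chain, and C8 and C2 carry hydrogens alone.

How wide is the gap between C8 and C2 at the transition state? How far has the new bond come there, and how far have the bonds along the chain moved? Does charge gather on either closing end? How high is the climb, and where does the step end?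

Throughout, by bond order is meant the Wiberg bond order in the IAO basis, by charge the IAO charge, at B3LYP-D3(BJ)/def2-SVP. The calculation has C8-C2 measuring 2.32 Å at the transition state and C8-C2 measuring 1.53 Å at the product end of the path. For the closing bond it gives a C8-C2 bond order of 0.31 at the transition state, and C8-C2 has covered 31% of the way to its product bond order. On the C8 side of the chain there is a C8-C6 bond order of 1.54 beside a C6-C7 bond order of 1.34. On the C2 side there is a C1-C2 bond order of 1.54 beside a C4-C1 bond order of 1.34. Around C11 there is a C11-C4 bond order of 1.48 beside a C3-C11 bond order of 1.32. The transition state is early.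

The closing carbons begin with a charge of -0.28 e on C8 at the reactant end of the path and a charge of -0.28 e on C2. At the saddle point they carry a charge of -0.25 e on C8 at the transition state and a charge of -0.24 e on C2.

The step drawn here, read from left to right, is an 8 pi electrocyclic ring closure of an octatetraene. The overall barrier would be counted from the lowest conformer of the tetraene; the reactant end of the computed path is a coiled form of the chain that lies above that conformer, so a height counted from that end, like the one given here, is smaller and is not the overall barrier of the reaction.

Unless something else is named, an energy here is a free energy (harmonic, 1 M) at ωB97M-V/def2-TZVP on geometries from B3LYP-D3(BJ)/def2-SVP in the gas phase and a barrier is counted from the minimum at the reactant end of the path. The climb comes out as a 15.4 kcal/mol barrier at ωB97M-V/def2-TZVP//B3LYP-D3(BJ)/def2-SVP in the gas phase, in free energy (harmonic, 1 M), above the minimum at the reactant end of the path. The step ends with a reaction energy of -16.9 kcal/mol at ωB97M-V/def2-TZVP//B3LYP-D3(BJ)/def2-SVP in the gas phase, in free energy (harmonic, 1 M), between the minima at the two ends of the path.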